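In `C=CC[N+:6](=[CH2:3])[O-:4].O=C1OC[CH:7]=[CH:9]1>>C=CC[N:6]1[CH2:3][C@H:9]2C(=O)OC[C@H:7]2[O:4]1`, C3-C9 and O4-C7 are the new bonds, and C3-N6 and C9-C7 each drop to a single bond. The step drawn here, read from left to right, is a 1,3-dipolar cycloaddition of a nitrone to an alkene. The nitrone `C=CC[N+:6](=[CH2:3])[O-:4]` offers three atoms in a row: C3, N6 and O4. C3 is an unsubstituted methylene end, double-bonded to N6. N6 bears the formal positive charge and, as its third substituent, an allyl group. O4 bears the formal negative charge and is bonded to N6 alone. The carbon-carbon double bond of the allyl group lies outside the labelled atoms and stands as drawn on both sides of the reaction. The alkene partner `O=C1OC[CH:7]=[CH:9]1` is a five-membered lactone whose ring double bond joins C9 and C7, each of which carries one hydrogen. C9 is bonded directly to the carbonyl carbon of the lactone, and C7 to the ring methylene group, which in turn bears the ring oxygen. The carbonyl group and the ring oxygen take no part in the drawn bond changes. The drawn pairing puts C3 on C9, beside the carbonyl carbon, and O4 on C7. The product `C=CC[N:6]1[CH2:3][C@H:9]2C(=O)OC[C@H:7]2[O:4]1` holds a new five-membered ring of N6, C3, C9, C7 and O4, fused to the lactone along C9-C7, with the formal charges gone from N6 and O4 and with C9 and C7 drawn as stereocentres. Geometries from B3LYP-D3(BJ)/def2-SVP; on them electronic energies in the gas phase, barriers from the complex of the two partners. From the separated molecules this step's barrier at B3LYP-D3(BJ)/def2-SVP reads 1.8 kcal/mol; they first bind to a complex 9.8 kcal/mol below them, and from that complex the barriers here are counted. The depth of the complex is no sharp number here: in a double-zeta basis close partners borrow each other's basis functions, and that lowers both the complex and the transition state by a few kcal/mol against the separated molecules. 11.6 kcal/mol at B3LYP-D3(BJ)/def2-SVP, 14.0 kcal/mol at B3LYP-D3(BJ)/def2-TZVP: this step's barrier moves by +2.4 kcal/mol between the two. Its class, 386 steps computed alike, has a median of +2.5 kcal/mol for that change, with eight of ten from +1.7 kcal/mol to +3.1 kcal/mol: this step lies inside that span. The barrier at B3LYP-D3(BJ)/def2-SVP with the class's median added came within 0.8 kcal/mol of the barrier at B3LYP-D3(BJ)/def2-TZVP in eight of ten or more of these steps: allow for as much on a next step of the class. For this step the sum is 14.1 kcal/mol and the barrier at B3LYP-D3(BJ)/def2-TZVP 14.0 kcal/mol: 0.1 kcal/mol apart, within the allowance; with nothing added the two barriers lie 2.4 kcal/mol apart; this step is itself among the 386 steps counted.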